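Let us put the reactant on the board, `[H]/[O+:1]=[C-:5]/[C:4]1(O)C(=C)O[C:7]1=O`, and read what is drawn before anything else. There is a four-membered ring: C4, a carbon that carries an exocyclic methylene group, a ring oxygen, and the carbonyl carbon C7, which is bonded back to C4. C4 carries a hydroxyl group, and it also carries C5 outside the ring. C5 is drawn with a formal negative charge and a double bond to O1; O1 bears a hydrogen and the formal positive charge. So C5 has only two neighbours, C4 and O1, and it sits one bond away from the ring.

Now the product, `C=C1O[C:7](=O)[C:5]([OH:1])=[C:4]1O`. This ring has five members, and C5 has become one of them, placed between C7 and C4. O1 is now a plain hydroxyl oxygen on C5, and C4 keeps its own hydroxyl group. Comparing the two drawings, C7-C5 forms and C7-C4 breaks. Of the other two, C5-O1 drops to a single bond and C4-C5 rises to a double bond. C7 moves from C4 to the neighbouring C5, so the reacting atoms C4, C5 and C7 form a ring of three atoms at the transition state.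

What do we want to know? How high is the climb? Where on the path does the top lie? How do C7-C5 and C7-C4 stand at the points we stop at? And does anything interrupt the journey?

We need conventions for that. For the energies: unless something else is named, an energy here is an electronic energy at B3LYP-D3(BJ)/def2-SVP in the gas phase, and a barrier is counted from the minimum at the reactant end of the path. For the bonds: by bond order is meant the Wiberg bond order in the IAO basis.

We begin with the height of the top. The path itself has a barrier in electronic energy above the minimum at the reactant end of the path at B3LYP-D3(BJ)/def2-SVP in the gas phase that comes to 4.2 kcal/mol. Beside it, on the same geometries, stands a barrier in electronic energy above the minimum at the reactant end of the path at ωB97M-V/def2-TZVP//B3LYP-D3(BJ)/def2-SVP in the gas phase that comes to 5.8 kcal/mol.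

Next, the place of that top. According to the computed path, the transition state lies at 33% of the stretch of the path in which the bonds change. In terms of the bonds, judged by how far the bond changes have come, the transition state is early. As to interruptions, the path runs in one stage.

Now we walk past the top and watch C7, which is held between its old partner C4 and its new partner C5. The thing to look at is the pair of distances from C7. In the calculation, at 52% of the stretch of the path in which the bonds change the electronic energy at B3LYP-D3(BJ)/def2-SVP in the gas phase is 1.5 kcal/mol below the minimum at the reactant end of the path, with C7-C5 at 1.86 Å (bond order 0.58), C7-C4 at 1.87 Å (0.35). For each bond there is also a midpoint: C7-C5 is half changed at 49% of the stretch of the path in which the bonds change, and C7-C4 is half changed at 45% of that stretch.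

What remains is the product end. There we look again at the two distances from C7, now with the five-membered ring in mind, and at the energy relative to our starting minimum. Close to the end of the stretch, at 97% of the stretch of the path in which the bonds change the electronic energy at B3LYP-D3(BJ)/def2-SVP in the gas phase is 36.6 kcal/mol below the minimum at the reactant end of the path, with C7-C5 at 1.50 Å (bond order 1.00), C7-C4 at 2.08 Å (0.09).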